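Student: Which bonds change in `CC(=O)c1ccc([C:9]2=[C:6](C#N)[C@H:3]3O[C@@H:1]2[CH:5]=[CH:4]3)cc1>>CC(=O)c1ccc([C:9]#[C:6]C#N)cc1.o1[cH:3][cH:4][cH:5][cH:1]1`, and how far does its barrier depend on the kind of calculation?

Tutor: Two bonds have to be broken, C3-C6 and C1-C9. What has to be made is extra bonding between atoms already joined, at C3-C4, C5-C1 and C9-C6.

The step drawn here, read from left to right, is a retro-Diels-Alder loss of an alkyne from a 7-oxanorbornadiene to a furan.

Look at the reactant. It is a bicycle with two bridgehead carbons, C1 and C3, and each of them bears one hydrogen. Three bridges link these two carbons. One bridge is a single oxygen atom, bonded to both C1 and C3. Another is the pair C4 and C5, joined by a double bond, with one hydrogen on each carbon; C4 is bonded to C3, and C5 to C1. The third is the pair C6 and C9, also joined by a double bond, with C6 bonded to C3 and C9 bonded to C1. Neither C6 nor C9 bears a hydrogen. C6 carries the cyano group. C9 carries a benzene ring, and that ring has an acetyl group para to C9.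

Breaking C3-C6 and C1-C9 separates the bicycle into two molecules. C3-C4 and C5-C1 each rise to a double bond, and C4-C5 drops to a single bond. The new five-membered ring is furan, with the oxygen between C1 and C3 and one hydrogen on each ring carbon. C9-C6 rises to a triple bond in the second molecule, an alkyne with the cyano group on C6 and the acetyl-bearing benzene ring on C9.

Geometries from B3LYP-D3(BJ)/def2-SVP; on them electronic energies in the gas phase, barriers from the reactant at its lowest located minimum. The barrier of this step: 35.5 kcal/mol at M06-2X/def2-TZVP; 39.7 kcal/mol at ωB97M-V/def2-TZVP; the move, +4.2 kcal/mol. That move has a median of +3.8 kcal/mol in its class (153 steps computed alike) and runs from +3.4 kcal/mol to +4.3 kcal/mol in eight of ten: this step lies inside that span. A next step of this class computed alike: its barrier at M06-2X/def2-TZVP plus the class's median, give or take 0.5 kcal/mol, is what to expect at ωB97M-V/def2-TZVP: it held in eight of ten or more of these steps. Held against this step: the sum, 39.3 kcal/mol, lies 0.4 kcal/mol from the barrier at ωB97M-V/def2-TZVP, 39.7 kcal/mol: inside the allowance.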